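Both paths start from the same bridged molecule, `Fc1ccccc1[C@:6]12O[C@H:1]([CH:8]=[CH:7]1)[C:9](C(F)(F)F)=[C:3]2C(F)(F)F`, and both pull a two-carbon bridge off it to leave a furan. An oxygen links the bridgeheads C6 and C1. C6 carries the fluorophenyl group and C1 carries a hydrogen. Two carbon bridges also run between these bridgeheads. C7 and C8 carry hydrogen alone; call this the bare bridge. C3 and C9 each carry a trifluoromethyl group; call this the trifluoromethyl bridge.

The fork lies in which bridge departs. On the bare-bridge path, C6-C7 and C1-C8 break. Out come ethyne, `[CH:7]#[CH:8]`, and the furan `Fc1ccccc1-[c:6]1o[cH:1][c:9](C(F)(F)F)[c:3]1C(F)(F)F`, whose ring is built from the oxygen, C6, C3, C9 and C1. On the trifluoromethyl-bridge path, C6-C3 and C1-C9 break. Out come the alkyne `FC(F)(F)C#CC(F)(F)F` and the furan `Fc1ccccc1-[c:6]1[cH:7][cH:8][cH:1]o1`, whose ring is built from the oxygen, C6, C7, C8 and C1. Either way, one breaking bond sits at the aryl-bearing bridgehead and the other at the bridgehead with the hydrogen.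

That leaves three questions. How do the two breaking bonds compare at each saddle point? How high is each barrier from the shared starting molecule? And what tells the two transition states apart?

For the charges further on, bond orders are Wiberg bond orders in the IAO basis and charges are IAO charges, at B3LYP-D3(BJ)/def2-SVP. Take the bare-bridge path: C1-C8 at the transition state of the loss of less substituted bridge path, 2.04 Å, is shorter than C6-C7, 2.21 Å. The trifluoromethyl-bridge path has the same pair of bridgehead positions in play: C1-C9 at the transition state of the loss of more substituted bridge path, 2.02 Å, is shorter than C6-C3, 2.35 Å.

Now for the height of each climb. Energies are given in electronic energy at ωB97M-V/def2-TZVP//B3LYP-D3(BJ)/def2-SVP in the gas phase, unless something else is named, and a barrier is counted from the reactant at its lowest located minimum. Each path has its barrier: going from the loss of less substituted bridge path to the loss of more substituted bridge path lowers the barrier in electronic energy above the reactant at its lowest located minimum at ωB97M-V/def2-TZVP//B3LYP-D3(BJ)/def2-SVP in the gas phase by 6.6 kcal/mol, from 41.8 kcal/mol to 35.2 kcal/mol. The loss of more substituted bridge path is favoured over the loss of less substituted bridge path, of the paths computed.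

What sets the two transition states apart? Start with where each saddle point stands along its own path. The transition state of the loss of less substituted bridge path is central, and the transition state of the loss of more substituted bridge path is late.

Next come the carbons of the departing bridge. The bare-bridge path has -0.20 e on C7 at the transition state of the loss of less substituted bridge path and -0.20 e on C8. The trifluoromethyl-bridge path has -0.12 e on C3 at the transition state of the loss of more substituted bridge path and -0.09 e on C9. At the bridgeheads, the two paths are about the same in the charge on C6 and the charge on C1, all at the transition state.

The two sets of products differ as well: the reaction energy in electronic energy between the separate, relaxed molecules of the two sides at ωB97M-V/def2-TZVP//B3LYP-D3(BJ)/def2-SVP in the gas phase on the loss of less substituted bridge path, 14.7 kcal/mol, is lower than that on the loss of more substituted bridge path, 23.2 kcal/mol. A second reading of the barriers stands beside the first: the barrier in electronic energy above the reactant at its lowest located minimum at B3LYP-D3(BJ)/def2-SVP in the gas phase on the loss of less substituted bridge path, 36.7 kcal/mol, is higher than that on the loss of more substituted bridge path, 28.1 kcal/mol.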